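What does the transition state of the step `CC(C)[O:2][C:9]1(CC(F)(F)F)[N:5]=[N:3]1>>CC(C)[O:2][C:9]CC(F)(F)F.[N:5]#[N:3]` look like, how high does it stand, and where does the step end?

The reactant holds a three-membered ring, closed by a nitrogen-nitrogen double bond. C9 is bonded to N5 and N3 and carries two groups: an isopropoxy group bound through O2, and a methylene group that bears a trifluoromethyl group. The drawing shows that C9-N5 and C9-N3 break and that N5-N3 rises to a triple bond. N5 and N3 leave as dinitrogen, and C9 keeps O2 and the methylene group.

The step drawn here, read from left to right, is a loss of dinitrogen from a diazirine to a carbene.

For the analysis of the path, bond orders are Wiberg bond orders in the IAO basis and charges are IAO charges, at B3LYP-D3(BJ)/def2-SVP. How long are the two carbon-nitrogen bonds at the transition state, and which has come further? What happens at the bonds that stay, N5-N3 and O2-C9? Does the charge on C9 change? Where does the saddle point lie between reactant and product?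

The ring in the calculation starts with a C9-N5 distance of 1.46 Å at the reactant end of the path and a C9-N3 distance of 1.45 Å. The optimised saddle point has a single imaginary frequency of 483i cm-1, and its two breaking bonds have lengths of 2.03 Å for C9-N5 and 1.71 Å for C9-N3 at the transition state. C9-N5 is further along than C9-N3 at the transition state. In terms of bond order, C9-N5 has made 46% of its change in bond order at the transition state, while C9-N3 has made 28% of its change in bond order. The two bonds that remain show an N5-N3 bond order of 2.31 and an O2-C9 bond order of 1.31. For the charge, the path has C9 with a charge of 0.33 e at the reactant end of the path, and then C9 with a charge of 0.16 e at the transition state. As for its place on the path, the transition state is early, and the path has a single stage.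

How high is the climb to this point? The level is ωB97M-V/def2-TZVP//B3LYP-D3(BJ)/def2-SVP in the gas phase, the energies are given in electronic energy and a barrier is counted from the reactant at its lowest located minimum, unless something else is named. The calculation gives a barrier that comes to 30.3 kcal/mol in electronic energy above the reactant at its lowest located minimum at ωB97M-V/def2-TZVP//B3LYP-D3(BJ)/def2-SVP in the gas phase.

Where does the step end? The two products are the carbene `CC(C)O[C]CC(F)(F)F` and dinitrogen `N#N`, and for this pair the step closes with a reaction energy that comes to 0.3 kcal/mol in electronic energy between the separate, relaxed molecules of the two sides at ωB97M-V/def2-TZVP//B3LYP-D3(BJ)/def2-SVP in the gas phase.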